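The dimethoxymethyl member: `[CH3:8][OH:6].COC(OC)/[CH:7]=[N:3]/C>>[CH2:8]=[O:6].COC(OC)[CH2:7][NH:3]C`. The 4-(methoxycarbonyl)phenyl member: `[CH3:8][OH:6].COC(=O)c1ccc(/[CH:7]=[N:3]/C)cc1>>[CH2:8]=[O:6].COC(=O)c1ccc([CH2:7][NH:3]C)cc1`.

Taken from left to right as drawn, the one reaction is an uncatalysed transfer of two hydrogens from an alcohol to an imine and so is the other.

The dimethoxymethyl member and the 4-(methoxycarbonyl)phenyl member share one partner on each side: methanol on the left-hand side, with H8 on C8 and H6 on O6, and formaldehyde, built from C8 and O6, on the right-hand side. The second molecule on the left-hand side is in each case an N-methyl imine with a double bond between C7 and N3. The second molecule on the right-hand side is in each case a secondary amine, with the former H8 now on C7 and the former H6 on N3. For both members the right-hand side has two bonds that the left-hand side lacks, H8-C7 and H6-N3, and two bonds are gone, H8-C8 and O6-H6. As drawn, C8-O6 rises to a double bond and C7-N3 drops to a single bond.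

One group is changed from one member to the other, and it stands on C7 on both sides, directly on an atom whose bonds change. In the dimethoxymethyl member it is a carbon bearing two methoxy groups and one hydrogen. In the 4-(methoxycarbonyl)phenyl member it is a benzene ring joined to C7, and the methyl ester sits further off, at the ring's para position.

Which member has the lower, that is the more negative, reaction energy is said only for differences above 1.0 kcal/mol; structures are not part of the comparison: reactants and products are those optimised at B3LYP-D3(BJ)/def2-SVP for both levels; the four reaction energies are electronic energies, computed for the gas phase; both reaction energies are defined alike: the difference between the separate, relaxed molecules of the two sides, with the left-hand side subtracted.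

Taken at B3LYP/def2-SVP, the reaction energy is -2.9 kcal/mol in the dimethoxymethyl member's case and 4.1 kcal/mol in the 4-(methoxycarbonyl)phenyl member's, so that the dimethoxymethyl member lies 7.0 kcal/mol lower.

The reaction energies at B3LYP-D3(BJ)/def2-SVP are -3.6 kcal/mol (the dimethoxymethyl member) and 2.6 kcal/mol (the 4-(methoxycarbonyl)phenyl member): the dimethoxymethyl member is lower in reaction energy by 6.2 kcal/mol.

The difference, the 4-(methoxycarbonyl)phenyl member's reaction energy less the dimethoxymethyl member's, is itself a reaction energy: that of a formal exchange, the 4-(methoxycarbonyl)phenyl member's reaction run forwards and the dimethoxymethyl member's run backwards.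

From B3LYP/def2-SVP to B3LYP-D3(BJ)/def2-SVP, -0.7 kcal/mol is the shift of the dimethoxymethyl member's reaction energy and -1.5 kcal/mol that of the 4-(methoxycarbonyl)phenyl member's; the difference was +7.0 kcal/mol and becomes +6.2 kcal/mol: a change of 0.8 kcal/mol.

For this class the count runs over 166 pairs, which draw on 154 reactions: signs aside, the median is 0.5 kcal/mol for a reaction energy's shift and 0.2 kcal/mol for a difference's change, and 0.6 kcal/mol bounds the change in eight pairs out of ten; 115 pairs can be ranked at B3LYP/def2-SVP, and at B3LYP-D3(BJ)/def2-SVP the ranking is unchanged in 107, reversed in none and lost, as too close, in 8; this pair was itself counted.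

On a further pair from this class, take the difference at B3LYP-D3(BJ)/def2-SVP to be its value at B3LYP/def2-SVP: within 0.6 kcal/mol of that value eight times out of ten; of the 115 ranked pairs the ranking survives in 107; for a single reaction energy the median shift is 0.5 kcal/mol, two times the difference's 0.2 kcal/mol or more; whether either level is right in itself, these counts do not say.

For this pair the rule is off by 0.8 kcal/mol, a miss outside the 0.6 kcal/mol that covers eight pairs in ten; at B3LYP/def2-SVP as at B3LYP-D3(BJ)/def2-SVP, the lower reaction energy belongs to the dimethoxymethyl member.

How often such an estimate holds was counted on some computed cases of the class; for further cases it may hold less often.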